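Look at what sits on the atoms that react in `CO[C:6](=[CH2:4])[N-:2][N+:7]#[C:9]C(C)C>>CO[C:6]1=[N:2][N:7]=[C:9](C(C)C)[CH2:4]1`. C9, at one end of the chain, carries an isopropyl group. C4, at the other end, is a bare methylene end, and its neighbour C6 carries a methoxy group. Between C6 and C9 stand the two nitrogens, N2 with the negative formal charge and N7 with the positive one.

What has to change? Compare the two sides. C9 and C4 are the two ends of the chain, and C9-C4 forms, so a ring closes. The product is a five-membered ring. N2-C6 rises to a double bond and C6-C4 drops to a single bond. C9-N7, drawn triple on the left, is drawn double on the right. The step drawn here, read from left to right, is a 1,5-electrocyclisation of an N-vinyl nitrile imine.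

The saddle point and the minima on both sides were optimised at B3LYP-D3(BJ)/def2-SVP, and each other level you meet here is a single point on those geometries. So you have two questions. How high is the barrier to this ring closure, and how far does that number differ from level to level?

You need the convention before any number. Unless the sentence names something else, read every energy as electronic energy at B3LYP-D3(BJ)/def2-SVP in the gas phase and every barrier as measured from the reactant at its lowest located minimum.

Begin with a change of basis set alone. From B3LYP-D3(BJ)/def2-SVP to B3LYP-D3(BJ)/def2-TZVP//B3LYP-D3(BJ)/def2-SVP the barrier, counted from the reactant at its lowest located minimum, moves by 0.6 kcal/mol: the two values count as about the same; both barriers are in electronic energy in the gas phase. Now take a change of functional and basis set at once. From B3LYP-D3(BJ)/def2-SVP to M06-2X/6-31G(d)//B3LYP-D3(BJ)/def2-SVP the barrier, counted from the reactant at its lowest located minimum, moves by 0.1 kcal/mol: the two values count as about the same; both barriers are in electronic energy in the gas phase. Next comes a change of functional on the original basis set. From B3LYP-D3(BJ)/def2-SVP to PBE0-D3(BJ)/def2-SVP//B3LYP-D3(BJ)/def2-SVP the barrier, counted from the reactant at its lowest located minimum, moves by 0.0 kcal/mol: the two values count as about the same; both barriers are in electronic energy in the gas phase. There is one more change of that kind. From B3LYP-D3(BJ)/def2-SVP to ωB97X-D/def2-SVP//B3LYP-D3(BJ)/def2-SVP the barrier, counted from the reactant at its lowest located minimum, moves by 0.1 kcal/mol: the two values count as about the same; both barriers are in electronic energy in the gas phase.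

And the barriers themselves, in the same order of levels? The barrier in electronic energy above the reactant at its lowest located minimum in the gas phase, always with the saddle point and the minima on both sides as optimised at B3LYP-D3(BJ)/def2-SVP, comes to 13.6 kcal/mol at B3LYP-D3(BJ)/def2-SVP, 13.0 kcal/mol at B3LYP-D3(BJ)/def2-TZVP, 13.5 kcal/mol at M06-2X/6-31G(d), 13.6 kcal/mol at PBE0-D3(BJ)/def2-SVP and 13.7 kcal/mol at ωB97X-D/def2-SVP.

Now turn to the two ends of the path, the open chain and the closed ring. What energy separates them? The calculation gives a reaction energy that comes to -44.6 kcal/mol in electronic energy between the reactant and the product, each at its lowest located minimum at B3LYP-D3(BJ)/def2-SVP in the gas phase. Beside it stands a reaction energy that comes to -44.6 kcal/mol in electronic energy between the reactant and the product, each at its lowest located minimum at B3LYP-D3(BJ)/def2-TZVP//B3LYP-D3(BJ)/def2-SVP in the gas phase. Next you have a reaction energy that comes to -54.0 kcal/mol in electronic energy between the reactant and the product, each at its lowest located minimum at M06-2X/6-31G(d)//B3LYP-D3(BJ)/def2-SVP in the gas phase. Then comes a reaction energy that comes to -49.8 kcal/mol in electronic energy between the reactant and the product, each at its lowest located minimum at PBE0-D3(BJ)/def2-SVP//B3LYP-D3(BJ)/def2-SVP in the gas phase. The final entry in the series is a reaction energy that comes to -52.2 kcal/mol in electronic energy between the reactant and the product, each at its lowest located minimum at ωB97X-D/def2-SVP//B3LYP-D3(BJ)/def2-SVP in the gas phase. Outside that comparison, for steps of this kind the more reliable ωB97M-V/def2-TZVP puts the reaction energy about 11 kcal/mol lower than B3LYP-D3(BJ)/def2-TZVP does, which would make it about -56 kcal/mol for this step.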